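On both sides of this step the fused frame stays as it is: a carbocycle with its gem-dimethyl carbon, joined to a ring of oxygen and sulfur that carries the imine with its chlorophenyl group. The metal also keeps its ring ligand and its chelate throughout.

Here is the step: `CC1(C)Cc2o/c(=N\c3ccc(Cl)cc3)sc2[C:1](=[O:2])C1.[RuH:4]1<-2<-3<-4<-5<-6(<-[cH]7[cH]2[c]3([cH]6[cH]5[c]74C(C)C)C)<-[NH2:5]CC[N]1S(=O)(C)=O>>CC1(C)Cc2o/c(=N\c3ccc(Cl)cc3)sc2[C@H:1]([OH:2])C1.[Ru:4]1<-2<-3<-4<-5<-6([NH:5]CC[N]1S(=O)(=O)C)<-[cH]1[c]2([cH]6[cH]3[c]4(C(C)C)[cH]51)C`

An arrow shows a ligand atom that lends electrons to the metal, and arrows from neighbouring carbons stand for one side-on hold. The neural network potential OrbMol v2 provided both energies and geometries. The two molecules form one complex at the start and at the end. As drawn, the step is a transfer of two hydrogens, one from ruthenium and one from nitrogen, to a carbonyl group.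

The carbonyl C1-O2 belongs to the carbocycle, and C1 is bonded to the ring carbon that carries sulfur. H4 sits on Ru4, and H5 sits on N5, the amine nitrogen of the chelate. In the drawing C1-H4 and O2-H5 form, and Ru4-H4 and N5-H5 break. In the starting complex Ru4 bears cymene and a mesylated ethylenediamine.

The drawing leaves several things open. Which part of the ketone lies against the cymene? Does H4 reach C1 ahead of H5, or do they travel as a pair? How far along is each hydrogen at the transition state? Does anything sit between the ketone and the alcohol? How much energy does the passage take, and where does the alcohol complex end up?

Before the step, the methanesulfonyl nitrogen and N5 both sit on Ru4, and H4 is the lone hydrogen on the metal. In the arrangement computed, the aromatic ring on C1 faces the ring ligand of Ru4.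

The hydride still bridges metal and carbon at the saddle point, nearer to carbon, while the proton is on the move. C1-H4 measures 1.20 Å at the saddle, and Ru4-H4 is 1.93 Å at the saddle. N5-H5 is 1.16 Å at the saddle, and O2-H5 measures 1.35 Å in the transition structure. O2-C1 is 1.33 Å at the transition state, and Ru4-N5 is 2.09 Å in the transition structure. The angle Ru4-H4-C1 is 154° in the transition structure, and the angle N5-H5-O2 is 168° at the transition state.

After the step, the drawing holds a secondary alcohol at C1 and an amido nitrogen N5 on Ru4. No bond lengths are given for the start and the end, as too few were checked. The path runs through to the alcohol, and it is less sure that no ion pair, with the hydride alone moved, lies on the way behind a saddle point of its own.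

OrbMol v2 was fitted to ωB97M-V/def2-TZVPD; a small network taught at that level on like steps corrected its electronic energies. Electronic energies hold no zero-point energy, while a hydrogen moves in this step. The scale is gas-phase electronic energy, from the first minimum.

The passage from ketone to alcohol crosses a saddle point 20.8 kcal/mol above the start. The start is one located arrangement of the partners, in one conformer, which need not be the lowest. The end lies 10.8 kcal/mol above the start. The alcohol complex, in turn, faces 10.0 kcal/mol for the reverse step.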